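`C[Si-:7](C)[S@H+:4]C1(c2cccc(Cl)c2)CC1`

The Si7-H4 bond has to be made and the S4-H4 bond has to be broken in `C[Si-:7](C)[S@H+:4]C1(c2cccc(Cl)c2)CC1>>C[SiH:7](C)[S:4]C1(c2cccc(Cl)c2)CC1`. The step drawn here, read from left to right, is a shift of a hydrogen from sulfur to silicon in the Lewis adduct of a silylene with a single thiol molecule, the second half of the insertion into the S-H bond, computed in the gas phase.

Read the left side of the arrow atom by atom. Si7 carries two methyl groups and a formal minus charge. S4 carries a formal plus charge, the hydrogen H4 and a carbon of a three-membered ring, and that ring carbon also bears a chlorophenyl group. Si7 and S4 are bonded to each other on both sides of the arrow. On the right side both formal charges are gone, the former H4 is bonded to Si7, and S4 has two neighbours: Si7 and the ring carbon. So one hydrogen travels between two neighbouring atoms, and the rest of the molecule keeps its connections.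

How high is the barrier to that shift? From which starting point is it counted? And how far does the number move when the method or the surroundings change?

A barrier is a number with terms attached. The setting, unless another is named: electronic energy, ωB97M-V/def2-TZVP//B3LYP-D3(BJ)/def2-SVP, the gas phase, with a barrier measured from the reactant at its lowest located minimum. For the hydrogen moving from S4 to Si7, the calculation gives a barrier that comes to 15.3 kcal/mol above the reactant at its lowest located minimum, in electronic energy at ωB97M-V/def2-TZVP//B3LYP-D3(BJ)/def2-SVP in the gas phase.

Now the starting point. Followed back from the saddle point, the path ends in a minimum on the reactant side, and that minimum is a starting point of its own. Counted from there, the same saddle point has a barrier that comes to 12.6 kcal/mol above the minimum at the reactant end of the path, in electronic energy at ωB97M-V/def2-TZVP//B3LYP-D3(BJ)/def2-SVP in the gas phase.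

Next, keep the geometries and change the method. Keeping the structures of the saddle point and of the minima on both sides as B3LYP-D3(BJ)/def2-SVP gave them, the barrier in electronic energy above the reactant at its lowest located minimum in the gas phase is 10.5 kcal/mol at B3LYP-D3(BJ)/def2-SVP, 11.4 kcal/mol at B3LYP-D3(BJ)/def2-TZVP, 13.2 kcal/mol at ωB97X-D/def2-TZVP and 15.3 kcal/mol at ωB97M-V/def2-TZVP. Two of those values can be set against the method that made the geometries. In the first comparison, with B3LYP-D3(BJ)/def2-SVP as the reference, B3LYP-D3(BJ)/def2-TZVP//B3LYP-D3(BJ)/def2-SVP moves the barrier, counted from the reactant at its lowest located minimum, by no more than 0.9 kcal/mol, in electronic energy in the gas phase: the two values count as about the same. In the second comparison, with B3LYP-D3(BJ)/def2-SVP as the reference, ωB97X-D/def2-TZVP//B3LYP-D3(BJ)/def2-SVP gives a barrier, counted from the reactant at its lowest located minimum, that is 2.7 kcal/mol higher, in electronic energy in the gas phase.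

What do surroundings do to the barrier? The calculation has two solvents, each treated with two continuum models. For the first solvent, the barrier, counted from the reactant at its lowest located minimum, rises by 3.4 kcal/mol on the way from the gas phase into a conductor-like polarizable continuum model of acetonitrile, at B3LYP-D3(BJ)/def2-SVP, in electronic energy. With its second model, the barrier, counted from the reactant at its lowest located minimum, rises by 3.0 kcal/mol on the way from the gas phase into the SMD (solvation model based on density) continuum model of acetonitrile, at B3LYP-D3(BJ)/def2-SVP, in electronic energy. Turning to the other solvent, the barrier, counted from the reactant at its lowest located minimum, rises by 1.7 kcal/mol on the way from the gas phase into a conductor-like polarizable continuum model of toluene, at B3LYP-D3(BJ)/def2-SVP, in electronic energy. With its second model, the barrier, counted from the reactant at its lowest located minimum, moves by 1.0 kcal/mol on the way from the gas phase into the SMD (solvation model based on density) continuum model of toluene, at B3LYP-D3(BJ)/def2-SVP, in electronic energy: the two values count as about the same.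

Where does the step lead? The product is the neutral molecule `C[SiH](C)SC1(c2cccc(Cl)c2)CC1`. The calculation arrives at a reaction energy of -56.1 kcal/mol between the minima at the two ends of the path, in electronic energy at B3LYP-D3(BJ)/def2-SVP in the gas phase. The step ends on a reaction energy of -58.6 kcal/mol between the minima at the two ends of the path, in electronic energy at ωB97M-V/def2-TZVP//B3LYP-D3(BJ)/def2-SVP in the gas phase.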